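Student: Given `[N-:2]=[N+:7]=[O:4].CC(=O)OCC[C:9]#[CH:6]>>CC(=O)OCC[c:9]1[o:4][n:7][n:2][cH:6]1`, how high is the barrier, and what does the transition state look like?

Tutor: The forecaster thought of the linear nitrogen-oxygen molecule as a weak dipole, reluctant to bond through its oxygen. It expected the terminal nitrogen to be only a modest nucleophile. Before we follow that reasoning, let us read the drawing together. In the dipole, N7 stands in the middle, with N2 at one end and O4 at the other. In the alkyne, C6 is the terminal carbon and carries a hydrogen. C9 is the internal carbon, and it bears the chain of two methylenes that ends in the ester group. Two bonds form, O4-C9 and N2-C6, and the product ring holds five atoms: O4, N7, N2, C6 and C9.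

As drawn, from left to right, this step is a 1,3-dipolar cycloaddition of nitrous oxide to an alkyne.

Partner A is `[N-:2]=[N+:7]=[O:4]`, which bears N2, O4 and N7, and partner B is `[CH:6]#[C:9]CCOC(C)=O`, which bears C6 and C9.

Now back to the forecaster, who had only these drawings to go on. The forecaster judged the alkyne essentially unactivated. It reasoned that the ester group should exert only a faint pull from two methylenes away. It expected a wide orbital gap between the two molecules. It concluded that the barrier should stand above what a stronger dipole would need.

The shape of the transition state came next. The forecaster reasoned that N2 should be the better donor and that C6 should be the more electrophilic site, but probably had this the wrong way round: the terminal nitrogen is usually the electrophilic end of nitrous oxide, and the terminal carbon the nucleophilic end of such an alkyne. It expected O4-C9 to be the longer of the two new bonds at the transition state, since oxygen should bond poorly here. It reasoned that the ring closure should be exothermic, but that the climb and the shortened leading bond should count for more. The forecaster concluded that the transition state would be central, midway along the path.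

Now let us open the calculation, and take the geometry before any energy. At the saddle point the reacting atoms form a ring of five atoms. The path has a single stage.

Take the carbon-oxygen contact. The optimised structure has O4-C9 at 2.17 Å at the transition state. The forecast of 2.45 Å for O4-C9 proved 0.28 Å too long.

On the nitrogen side, the same structure shows N2-C6 at 2.02 Å. The forecast of 2.15 Å for N2-C6 proved 0.13 Å too long, which counts as a hit.

For comparison, the product shows O4-C9 at 1.33 Å at the product end of the path and N2-C6 at 1.37 Å.

Lengths tell only part of the story, so we turn to bond orders: the bond orders are of Wiberg's kind, in the IAO basis, at B3LYP-D3(BJ)/def2-SVP. The calculation assigns a bond order of 0.26 for O4-C9 at the transition state and a bond order of 0.39 for N2-C6. Inside the two partners, it has a bond order of 1.43 for O4-N7, a bond order of 2.12 for N7-N2 and a bond order of 2.48 for C9-C6.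

Expressed as progress, O4-C9 stands at 22% of its change in bond order, and N2-C6 stands at 31% of its change in bond order. The two forming bonds have made 26% of their change in bond order on average, with a synchronicity of 0.83 at the transition state. The blind forecast that the transition state would be central does not hold: the transition state is early.

Now we can turn to the energies. Energies are given in electronic energy at M06-2X/def2-TZVP//B3LYP-D3(BJ)/def2-SVP in the gas phase and a barrier is counted from the complex of the two partners, unless something else is named.

The frontier orbitals come into view here, and the calculation places the HOMO of partner B at -7.3 eV at B3LYP-D3(BJ)/def2-SVP and the LUMO of partner A at -0.5 eV at B3LYP-D3(BJ)/def2-SVP. The gap from the HOMO of partner B to the LUMO of partner A at B3LYP-D3(BJ)/def2-SVP, 6.8 eV, is smaller than the gap from the HOMO of partner A to the LUMO of partner B at B3LYP-D3(BJ)/def2-SVP, 9.5 eV.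

Bringing each partner into its transition-state shape has a price: the electronic distortion energy of partner A at B3LYP-D3(BJ)/def2-SVP in the gas phase, 29.7 kcal/mol, is larger than that of partner B, 8.6 kcal/mol. Once distorted, the two partners meet with an electronic interaction energy of -15.8 kcal/mol between the two distorted partners at the transition state at B3LYP-D3(BJ)/def2-SVP in the gas phase. The 29.7 kcal/mol of electronic energy to distort partner A, the 8.6 kcal/mol of electronic energy to distort partner B and the electronic interaction energy of -15.8 kcal/mol between them add up to the barrier of 22.5 kcal/mol in electronic energy above the separated molecules at B3LYP-D3(BJ)/def2-SVP in the gas phase.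

Across the whole step, the calculation gives a -41.0 kcal/mol reaction energy at M06-2X/def2-TZVP//B3LYP-D3(BJ)/def2-SVP in the gas phase, in electronic energy, between the minima at the two ends of the path.

That leaves your first question, the climb itself, which comes out as a 33.6 kcal/mol barrier at M06-2X/def2-TZVP//B3LYP-D3(BJ)/def2-SVP in the gas phase, in electronic energy, above the complex of the two partners. The blind forecast of 28.0 kcal/mol for the barrier in electronic energy above the complex of the two partners at M06-2X/def2-TZVP//B3LYP-D3(BJ)/def2-SVP in the gas phase proved 5.6 kcal/mol too low.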